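Bonds to track in `CO[B:3](OC)[CH2:5][C:9](C(C)C)=[O:4]>>CO[B:3](OC)[O:4][C:9](C(C)C)=[CH2:5]`: B3-O4 has to form and B3-C5 has to break, and C5-C9 and C9-O4 both change order. As drawn, from left to right, this step is a 1,3-shift of boron from carbon to oxygen in an alpha-boryl ketone.

Start with the reactant, atom by atom. It's a neutral open-chain ketone, with no ring anywhere and no formal charge drawn on any atom. C9 is the carbonyl carbon: it has a double bond to O4, an isopropyl group on one side and the methylene carbon C5 on the other. C5 carries two hydrogens and links C9 to boron. B3 has three neighbours: C5 and the oxygens of two methoxy groups. O4 has C9 as its sole neighbour, and the chain runs B3, C5, C9, O4, so boron and O4 each sit one atom away from the C5-C9 bond.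

Now the changes. Note to self: four bonds are involved and the rest of the molecule is bystander. B3-C5 breaks and B3-O4 forms, so boron keeps three neighbours, and now all three are oxygens. C5-C9 rises to a double bond and C9-O4 drops to a single bond, so C5 becomes a methylene end with its two hydrogens still on it, and O4 now bridges C9 and B3. No hydrogen moves. The isopropyl group stays on C9, and both methoxy groups stay on B3.

Counted from the reactant at its lowest located minimum: electronic energies, gas phase, geometries from B3LYP-D3(BJ)/def2-SVP throughout. At B3LYP/def2-SVP this step's barrier is 28.9 kcal/mol, at B3LYP-D3(BJ)/def2-SVP 28.9 kcal/mol: a move by 0.0 kcal/mol. Among the 59 steps of its class computed alike the median move is +0.9 kcal/mol; between 0.0 kcal/mol and +1.6 kcal/mol lie eight of ten: this step lies at the lower edge of that span. In eight of ten or more of these steps the class's median, added to the barrier at B3LYP/def2-SVP, gave the barrier at B3LYP-D3(BJ)/def2-SVP to within 0.9 kcal/mol: on a next step of the class computed alike allow for that much. For this step too the sum came within the allowance: 29.8 kcal/mol, 0.9 kcal/mol from its barrier at B3LYP-D3(BJ)/def2-SVP; with nothing added the two barriers lie 0.0 kcal/mol apart; this step is itself among the 59 steps counted.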